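`C/[N:4]=[N+:5](\C)[N-:3]C.c1csc([C:7]#[CH:1])c1`

Start with the chain of three nitrogens, N4, N5 and N3. Each of these nitrogens carries one methyl group. N5 stands in the middle with a formal positive charge, N3 stands at one end with a formal negative charge, and N4 stands at the other end, joined to N5 by a double bond. N5 and N3 are joined by a single bond. The other partner is an alkyne: C1 carries a hydrogen, and C7 carries a thiophene ring, attached through the ring carbon next to sulfur.

As drawn, the two partners give a single ring: `C/[N:4]=[N+:5](\C)[N-:3]C.c1csc([C:7]#[CH:1])c1>>C[N:4]1[N:5](C)[N:3](C)[C:7](c2cccs2)=[CH:1]1`. As drawn, from left to right, this step is a 1,3-dipolar cycloaddition of an azimine to an alkyne.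

Reading the two sides against each other, two bonds form: N4-C1 and N3-C7. N4-N5, drawn double on the left, drops to a single bond. C1-C7, drawn triple on the left, stands double on the right. The product holds a ring of five members, three nitrogens and two carbons. Each nitrogen keeps its methyl group, C7 keeps the thiophene ring and has N3 as a new neighbour, and C1 keeps its hydrogen and has N4 as a new neighbour.

Two conventions hold for what comes next. The level is B3LYP-D3(BJ)/def2-SVP in the gas phase and the energies are given in electronic energy, unless something else is named; a barrier is counted from the complex of the two partners. By bond order is meant the Wiberg bond order in the IAO basis.

Where on the path does the transition state lie? The transition state lies at 35% of the stretch of the path in which the bonds change. The pairs to look at there are N4 with C1 and N3 with C7. 35% into the stretch of the path in which the bonds change, the electronic energy at B3LYP-D3(BJ)/def2-SVP in the gas phase stands at 10.9 kcal/mol above the complex of the two partners; N4-C1 is 1.97 Å long (bond order 0.42), N3-C7 is 2.44 Å long (0.20). Judged by how far the bond changes have come, the transition state is early.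

How high is the transition state? The calculation gives a barrier of 10.9 kcal/mol in electronic energy above the complex of the two partners at B3LYP-D3(BJ)/def2-SVP in the gas phase. Beside it stands a barrier of 15.4 kcal/mol in electronic energy above the complex of the two partners at ωB97M-V/def2-TZVP//B3LYP-D3(BJ)/def2-SVP in the gas phase.

Which of the two new bonds has come further at the transition state? At the transition state, N4-C1 is further along than N3-C7.

Do N4-C1 and N3-C7 change together or one after the other? Along the path N3-C7 lags behind N4-C1. Counted bond by bond, N4-C1 reaches half of its change at 43% of the stretch of the path in which the bonds change, and N3-C7 reaches half of its change at 68% of that stretch. The path runs in one stage.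

What distance separates N3 and C7 beyond the transition state? 74% into the stretch of the path in which the bonds change, the electronic energy at B3LYP-D3(BJ)/def2-SVP in the gas phase stands at 10.6 kcal/mol below the complex of the two partners; N4-C1 is 1.46 Å long (bond order 1.03), N3-C7 is 2.01 Å long (0.60).

At 74% of that stretch the path is not yet at its end: the energy there lies 37.0 kcal/mol above the minimum at the product end of the path. The step has a reaction energy of -47.6 kcal/mol in electronic energy between the minima at the two ends of the path at B3LYP-D3(BJ)/def2-SVP in the gas phase.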